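`FC(F)(F)c1ccc(/[CH:8]=[CH:3]/[CH2:7][N:1]=[N+:2]=[N-:4])cc1`

An azide group sits on the methylene carbon C7, and a benzene ring sits on C8, at the other end of the three-carbon chain, in the reaction `FC(F)(F)c1ccc(/[CH:8]=[CH:3]/[CH2:7][N:1]=[N+:2]=[N-:4])cc1>>FC(F)(F)c1ccc([C@@H:8]([N:4]=[N+:2]=[N-:1])[CH:3]=[CH2:7])cc1`. As drawn, from left to right, this step is a [3,3]-sigmatropic shift of an allylic azide (Winstein rearrangement). On the reactant side, C7 holds two hydrogens and is bound to C3 through a single bond. C3 and C8 each hold one hydrogen and share a double bond drawn trans, with C7 and the benzene ring on opposite sides of it. The ring carries a trifluoromethyl group para to C8. The azide is drawn as the chain N1, N2, N4: N1 is bound to C7, N2 bears the positive formal charge, and the terminal N4 bears the negative one. On the product side, the nitrogen chain is attached through its other end. N4-C8 is the new bond, and N1-C7 is gone. N1 is the terminal nitrogen here and bears the negative formal charge. C7-C3 rises to a double bond, and C3-C8 drops to a single bond. C7 is the methylene end of a terminal vinyl group. C8 has four different substituents, namely hydrogen, N4, the vinyl group through C3, and the benzene ring; it is a stereocentre, drawn with one defined configuration. The product is an allylic azide as well, with its azide group on the carbon that also bears the ring, and it is an isomer of the reactant. The geometries come from B3LYP-D3(BJ)/def2-SVP and stay the same at both levels; by reaction energy is meant the difference between the reactant and the product, each at its lowest located minimum; the energies are electronic, in the gas phase. This step's reaction energy is 4.3 kcal/mol at B3LYP-D3(BJ)/def2-SVP and 2.3 kcal/mol at ωB97M-V/def2-TZVP: the reaction energy shifts by -2.0 kcal/mol. Among the 108 steps counted for this class, the shift has its median at -1.6 kcal/mol; -2.5 kcal/mol to -0.5 kcal/mol holds eight of ten; this step, one of those counted, lies inside that span. On a further step of the class, its reaction energy at B3LYP-D3(BJ)/def2-SVP less 1.6 kcal/mol stands for the one at ωB97M-V/def2-TZVP, give or take 1.1 kcal/mol, that span's farthest reach from its median; it is the shift's spread that the margin measures: how near either level comes to the true value is another matter. This step by the rule: 4.3 kcal/mol less 1.6 kcal/mol comes to 2.7 kcal/mol; the value computed at ωB97M-V/def2-TZVP is 2.3 kcal/mol, 0.4 kcal/mol away, inside the margin.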